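What sits at the reacting atoms? You can read it off the step as drawn: `[cH:4]1[cH:6][n:3][n:10][cH:7][n:5]1.CC[C:8](C)=[CH2:2]>>CC[C@@:8]1(C)[C@H:7]2[N:10]=[N:3][C@H:6]([CH:4]=[N:5]2)[CH2:2]1`. As drawn, from left to right, this step is a Diels-Alder reaction of an azine with an alkene. On the left you have two molecules. One of them, `[cH:4]1[cH:6][n:3][n:10][cH:7][n:5]1`, is a six-membered ring of three nitrogens and three carbons, with N3 and N10 side by side and N5 between C7 and C4. The reacting ring carbons are C6 and C7, and each carries one hydrogen. C6 has N3 and C4 as its ring neighbours, while C7 sits between two nitrogens, N10 and N5. The other molecule, `[CH2:2]=[C:8](C)CC`, is the alkene: C2 is a methylene end, and C8 carries a methyl group and an ethyl group. On the right you find one molecule, `CC[C@:8]1(C)[CH2:2][C@H:6]2[CH:4]=[N:5][C@@H:7]1[N:10]=[N:3]2`, which is bicyclic: C6 and C7 are its bridgeheads, joined by three bridges of two atoms each, N3 and N10, C4 and N5, C2 and C8. Which bonds are new? C6-C2 forms, and C7-C8 forms. Which are gone? No link between two atoms disappears outright. C2-C8 drops to a single bond. N3-N10 and C4-N5 each rise to a double bond, and C6-N3, N10-C7, C4-C6 and C7-N5 each drop to a single bond. Electronic energies in the gas phase are used throughout; the geometries come from B3LYP-D3(BJ)/def2-SVP and stay the same at both levels; each reaction energy is taken between the separate, relaxed molecules of the two sides. This step's reaction energy reads -13.4 kcal/mol at B3LYP-D3(BJ)/def2-SVP and -17.2 kcal/mol at ωB97M-V/def2-TZVP; that is a shift of -3.8 kcal/mol. Within the class, over 586 counted steps, the shift has a median of -3.8 kcal/mol, eight of ten from -5.1 kcal/mol to -2.7 kcal/mol; this step is among those counted and lies inside that span. As to a further step of the class, take 3.8 kcal/mol off the value at B3LYP-D3(BJ)/def2-SVP, and the result estimates that step's reaction energy at ωB97M-V/def2-TZVP, with a margin of 1.3 kcal/mol (how far that span reaches from its median); the margin is on the shift between the two levels alone, not on how accurate either level is. Worked on this step, -13.4 kcal/mol less 3.8 kcal/mol makes -17.2 kcal/mol: the value at ωB97M-V/def2-TZVP, to the tenth.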